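We put the step on the board: `FC(F)[CH2:5][OH:4].C[C:7](Cc1ccccn1)=[O:8]>>FC(F)[CH:5]=[O:4].C[C@@H:7](Cc1ccccn1)[OH:8]`. Start with the first thought of somebody who sees only these structures. The forecaster pictured a single cyclic arrangement with no metal to hold O4 and O8. The forecaster reasoned that the charge separation during the motion of H5 would be poorly compensated. It reasoned that a neutral double transfer of this kind should be hard to climb.

Now we read the drawing with the same eyes. C5 bears O4 and H5, and the carbon with the two fluorines sits next to C5. The forecaster expected those fluorines to oppose any positive character at C5 as H5 departs. On the other side, C7 carries O8, a methyl group and a methylene that leads to the pyridine ring. The forecaster judged C7 an ordinary ketone carbon, and it expected the ring to neither help nor hinder much. The forecaster reasoned that turning a primary alcohol and a ketone into an aldehyde and a secondary alcohol should be endothermic, and it thought the fluorines would add to that. An endothermic step with a high intrinsic barrier should have its transition state displaced toward the products. The forecaster expected H5 to sit closer to C7 than to C5. The forecaster concluded that the transition state would be late, and it guessed one figure for the barrier and one length each for H5-C5 and H5-C7.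

Now we turn to the calculation.

As drawn, from left to right, this step is an uncatalysed transfer of two hydrogens from an alcohol to a carbonyl group.

Partner A is `[OH:4][CH2:5]C(F)F`, which bears O4, C5, H5 and H4, and partner B is `C[C:7](=[O:8])Cc1ccccn1`, which bears C7 and O8.

Before we write any energy on the board, the level is ωB97M-V/def2-TZVP//B3LYP-D3(BJ)/def2-SVP in the gas phase, the energies are given in electronic energy and a barrier is counted from the separated molecules, unless something else is named. The step as drawn comes with a reaction energy of 8.9 kcal/mol between the separate, relaxed molecules of the two sides, in electronic energy at ωB97M-V/def2-TZVP//B3LYP-D3(BJ)/def2-SVP in the gas phase. The path runs in one stage. How high is the saddle point? We begin with a barrier that comes to 23.5 kcal/mol above the separated molecules, in electronic energy at B3LYP-D3(BJ)/def2-SVP in the gas phase. We can take that figure apart into its pieces of work: the 57.3 kcal/mol of electronic energy to distort partner A, the 18.5 kcal/mol of electronic energy to distort partner B and the electronic interaction energy of -52.3 kcal/mol between them add up to the barrier of 23.5 kcal/mol in electronic energy above the separated molecules at B3LYP-D3(BJ)/def2-SVP in the gas phase. Setting the two partners side by side, the electronic distortion energy of partner A at B3LYP-D3(BJ)/def2-SVP in the gas phase, 57.3 kcal/mol, is larger than that of partner B, 18.5 kcal/mol. The barrier we carry on with is a barrier that comes to 33.0 kcal/mol above the separated molecules, in electronic energy at ωB97M-V/def2-TZVP//B3LYP-D3(BJ)/def2-SVP in the gas phase. The blind forecast of 37.0 kcal/mol for the barrier in electronic energy above the separated molecules at ωB97M-V/def2-TZVP//B3LYP-D3(BJ)/def2-SVP in the gas phase proved 4.0 kcal/mol too high.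

Next we look at the atoms around H5 in the optimised structure. The breaking bond starts with H5-C5 at 1.11 Å at the reactant end of the path, and the saddle point has H5-C5 at 1.32 Å at the transition state. The forecast of 1.38 Å for H5-C5 proved 0.06 Å too long, which counts as a hit. Now the other bond to H5, which ends with H5-C7 at 1.11 Å at the product end of the path and stands at the saddle point with H5-C7 at 1.35 Å at the transition state. The forecast of 1.32 Å for H5-C7 proved 0.03 Å too short, which counts as a hit. The other travelling hydrogen, H4, has O4-H4 at 1.25 Å and H4-O8 at 1.14 Å.

Lengths alone leave us asking how far each bond has come, and for that we need a common measure: the bond orders are of Wiberg's kind, in the IAO basis and the charges are IAO charges, at B3LYP-D3(BJ)/def2-SVP. What has happened to the charge on each partner? Partner A has given up 0.15 e of charge at the transition state, and partner B has taken up 0.15 e of charge at the transition state. The orbitals of the separate molecules go next to that on the board: the gap from the HOMO of partner B to the LUMO of partner A at B3LYP-D3(BJ)/def2-SVP, 7.7 eV, is larger than the gap from the HOMO of partner A to the LUMO of partner B at B3LYP-D3(BJ)/def2-SVP, 7.2 eV.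

Now the bonds themselves, around H5 and then around H4. Here the bond order of H5-C5 at the transition state, 0.48, is larger than that of O4-H4, 0.38. On the receiving side, the bond order of H5-C7 at the transition state, 0.44, is smaller than that of H4-O8, 0.50. The two carbon-oxygen bonds show a C5-O4 bond order of 1.34 at the transition state and a C7-O8 bond order of 1.27. How far has each pair come? At the transition state, H5-C5 and H5-C7 are about equally far along, and H5-C5 has made 48% of its change in bond order at the transition state. At the transition state, H4-O8 and O4-H4 are about equally far along, and H4-O8 has made 58% of its change in bond order at the transition state. Along the path H4-O8 and H5-C7 change together. We also write down a synchronicity of 0.94 at the transition state. On average the four forming and breaking bonds stand at 53% of their change in bond order at the transition state. The blind forecast that the transition state would be late does not hold: the saddle point is central.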